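Start at the reactant end of the path and trust only what is drawn: `C/[CH:9]=[C:7](\O)[C@@H:6](C)[OH:5]>>C[C@H:9]([OH:5])/[C:7](O)=[CH:6]/C`. On the left, O5 is bonded to C6 as a hydroxyl group, and C6 also carries a methyl group and one hydrogen. C7 carries a second hydroxyl group and is joined to C9 by a double bond, and C9 carries the other methyl group. On the right, O5 is bonded to C9, and the double bond lies between C6 and C7. C7 stays bonded to both neighbours and keeps its own hydroxyl group. So one bond forms, C9-O5, and one breaks, C6-O5. C7-C9 drops to a single bond, and C6-C7 rises to a double bond. The drawing names the atoms that take part and says nothing of the cost, so any claim about that needs a computed number behind it.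

The terms have to be fixed before any such number is allowed in. What follows is electronic energy at B3LYP-D3(BJ)/def2-SVP in the gas phase wherever nothing else is named, with each barrier counted from the minimum at the reactant end of the path. By bond order is meant the Wiberg bond order in the IAO basis, by charge the IAO charge.

Look at O5 and its two carbons. How far is O5 from C9, and how firmly is it bonded to C6? At 2% of the stretch of the path in which the bonds change the electronic energy at B3LYP-D3(BJ)/def2-SVP in the gas phase is 35.2 kcal/mol above the minimum at the reactant end of the path, with C9-O5 at 2.48 Å (bond order 0.05), C6-O5 at 1.63 Å (0.87).

In the transition state the reacting atoms C6, C7, C9 and O5 form a ring of four atoms. Where on the way does that transition state lie? The transition state comes at 48% of the stretch of the path in which the bonds change. That is a place on the path, and a sceptic asks for the other measure too. How far have the bond changes come at that point? Judged by how far the bond changes have come at the transition state, 50% on average (under 40% early, over 60% late), the transition state is central; the per cent of the stretch says where it lies on the way, which is another measure. And what do the two bonds at O5 look like in that ring? At 48% of the stretch of the path in which the bonds change the electronic energy at B3LYP-D3(BJ)/def2-SVP in the gas phase is 73.7 kcal/mol above the minimum at the reactant end of the path, with C9-O5 at 2.22 Å (bond order 0.38), C6-O5 at 2.20 Å (0.37).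

How high is this saddle point, counted at two levels? The climb comes out as a 73.7 kcal/mol barrier in electronic energy above the minimum at the reactant end of the path at B3LYP-D3(BJ)/def2-SVP in the gas phase. Beside it stands a 73.4 kcal/mol barrier in electronic energy above the minimum at the reactant end of the path at ωB97M-V/def2-TZVP//B3LYP-D3(BJ)/def2-SVP in the gas phase.

Now back to O5 on the far side of the saddle point. What is left of C6-O5, and what has become of C9-O5? At 97% of the stretch of the path in which the bonds change the electronic energy at B3LYP-D3(BJ)/def2-SVP in the gas phase is 33.4 kcal/mol above the minimum at the reactant end of the path, with C9-O5 at 1.63 Å (bond order 0.87), C6-O5 at 2.48 Å (0.05). At 97% of that stretch the path is not yet at its end: the energy there lies 28.8 kcal/mol above the minimum at the product end of the path. The calculation gives a reaction energy of 4.6 kcal/mol in electronic energy between the minima at the two ends of the path at B3LYP-D3(BJ)/def2-SVP in the gas phase.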